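`C(F)(F)(F)c1cc2c(c(=O)[c:9]([cH:7]n2CC)[C:3]([N:4]2[CH2:2]CC[C@H:5]2[C:6](O)=[O:8])=[O:1])cc1`

Look first at C3-N4, the amide link that joins the two halves of this molecule: `C(F)(F)(F)c1cc2c(c(=O)[c:9]([cH:7]n2CC)[C:3]([N:4]2[CH2:2]CC[C@H:5]2[C:6](O)=[O:8])=[O:1])cc1`. No bond forms or breaks: this is a turn around the bond from carbon to nitrogen of a tertiary amide. On the carbonyl side, C3 carries O1 and is bonded to C9, a ring carbon of a quinolone core. C9 has the ring ketone on one flank and C7 on the other, and C7 is bonded to the ring nitrogen, which bears an ethyl group. The benzene ring of the core holds a trifluoromethyl group. On the other side, N4 belongs to a pyrrolidine ring and has two ring neighbours: C2, a methylene, and C5, which carries the carboxylic acid through C6, with O8 as the acid's carbonyl oxygen. Both energies and geometries were obtained with a neural network potential named OrbMol v2.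

The drawing leaves several things open. Which ring carbon faces O1 at each end of the turn? How far does C3-N4 stretch on the way up? Does N4 stay in one plane or fold into a pyramid? Do the quinolone and the acid stay still while the amide turns? What does the crossing cost in energy?

Start with the two ring neighbours of N4. C2 and C5 trade places: C2 is on the side of O1 in the starting form, C5 in the final form. The torsion angle O1-C3-N4-C2 reads 58° at the top of the barrier, against about -5° in the starting form and about 170° in the final form. The torsion angle O1-C3-N4-C5 reads -68° at the top of the barrier, against about -165° in the starting form and about 0° in the final form. At the top of the barrier C2 and C5 straddle the carbonyl plane and lean toward O1.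

Now the bond itself and the atoms at its ends. In the starting form C3-N4 is 1.35 Å, at the top of the barrier 1.43 Å, in the final form 1.35 Å. The angle sum at N4 reads about 335° at the top of the barrier, against 357° in the starting form and 360° in the final form. C3-C9 is 1.48 Å at the top of the barrier, against 1.50 Å in the starting form and 1.50 Å in the final form.

The two groups on either side have their own motion. C9-C3 turns as well on the way; the tilt about C9-C3, counted from flat, moves from about 30° through about 40° at the top of the barrier to about 40°. C5-C6 turns as well on the way; in the starting form the dihedral angle N4-C5-C6-O8 is about 170°, at the top of the barrier 87°, in the final form about 165°.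

The energies come last. Values are gas-phase electronic energy, counted from the first minimum. The path crosses a 17.6 kcal/mol barrier and asks 16.5 kcal/mol for the reverse step. The path was followed from one initial conformer. The second minimum sits 1.1 kcal/mol above the first. OrbMol v2 approximates ωB97M-V in def2-TZVPD. All of this describes one path across C3-N4. Just one of the two ways over the top was followed.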